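What did the forecaster have to work with? Only the drawn structures, the bonds that change, the level and the medium; no length, no bond order and no energy from the calculation. The reaction is `C=C(C)[CH:7](C)[NH2:1].N=[C:6]=[NH:9]>>[H]/[N:1]=[C:7](\C)C(=C)C.[H]/N=[CH:6]\[NH2:9]`, and partner A is `C=C(C)[CH:7](C)[NH2:1]`, which bears H1, N1, H7 and C7, and partner B is `N=[C:6]=[NH:9]`, which bears C6 and N9. Read off the drawing, two hydrogen atoms change hands. C7-H7 breaks and C6-H7 forms, N1-H1 breaks and N9-H1 forms. The amine is drawn as an imine on the product side, and the cumulated carbon C6 ends up bearing a hydrogen. At the saddle point the reacting atoms close a ring of six atoms.

The forecaster reasoned that C6, placed between two nitrogen atoms, should attract H7 as something like a hydride. It thought that the lone pair on N1 would push electron density into the breaking bond at C7. The forecaster pictured N9 as basic enough to take H1 as a proton, and it argued that the two transfers would reinforce each other. It expected the neighbouring alkene and the methyl group on C7 to stabilise the new imine and so to bring the barrier down. The forecaster judged that giving up the cumulene bonding, and holding a ring of partly made bonds, would still keep the climb costly. It expected H7 to lie close to midway between its two carbon atoms. The forecaster concluded that a mildly exothermic step with such distances should have a central transition state.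

What has to be known first is where H7 sits at the saddle point. On the side it leaves, the optimised structures have C7-H7 measuring 1.11 Å at the reactant end of the path and then C7-H7 measuring 1.46 Å at the transition state. The forecast of 1.38 Å for C7-H7 came out 0.08 Å too short, which counts as a hit. And the side it goes to? There the saddle point shows C6-H7 measuring 1.26 Å, and the path ends with C6-H7 measuring 1.10 Å at the product end of the path. On this second distance, the blind forecast of 1.40 Å for C6-H7 at the transition state came out 0.14 Å too long, which counts as a hit.

Lengths alone do not say how much bonding has moved, and for that a definition is needed: by bond order is meant the Wiberg bond order in the IAO basis, by charge the IAO charge, at B3LYP-D3(BJ)/def2-SVP. For the carbon-bound hydrogen, C7-H7 stands at 63% of its change in bond order at the transition state, and C6-H7 stands at 60% of its change in bond order. How far has the nitrogen-bound hydrogen come by the same count? Here N1-H1 stands at 20% of its change in bond order, and N9-H1 stands at 18% of its change in bond order. Over the whole set, on average the four forming and breaking bonds stand at 40% of their change in bond order. As to the position of the saddle point, the blind forecast that the transition state would be central holds: this is a central transition state.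

The remaining question is how high the saddle point lies, and an energy needs its convention stated beforehand: the level is M06-2X/def2-TZVP//B3LYP-D3(BJ)/def2-SVP in the gas phase and the energies are given in electronic energy, unless something else is named; a barrier is counted from the complex of the two partners. Between its two ends the step comes with a reaction energy of -2.9 kcal/mol in electronic energy between the minima at the two ends of the path at M06-2X/def2-TZVP//B3LYP-D3(BJ)/def2-SVP in the gas phase. For the climb itself the calculation finds a 47.1 kcal/mol barrier in electronic energy above the complex of the two partners at M06-2X/def2-TZVP//B3LYP-D3(BJ)/def2-SVP in the gas phase. The blind forecast of 31.0 kcal/mol for the barrier in electronic energy above the complex of the two partners at M06-2X/def2-TZVP//B3LYP-D3(BJ)/def2-SVP in the gas phase came out 16.1 kcal/mol too low.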